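Study note, one step, as drawn: `c1c(cccc1)[C@@H]([C@H]1CO[C@@H](CC)OC1)[N:2](C)C.[CH3:1][Br:8]>>C1[C@H](CO[C@@H](CC)O1)[C@@H]([N+:2](C)(C)[CH3:1])c1ccccc1.[Br-:8]`.

The forecaster thought that two neutral molecules should become an ion pair here. As drawn, the step is a substitution of halide by a tertiary amine. Read off the drawing, N2-C1 forms and C1-Br8 breaks. C1 is the methyl carbon of the bromomethane. N2 carries two methyl groups and a carbon that bears the phenyl ring and the ring with its two oxygens.

The forecaster reasoned that the barrier should come mainly from separating those charges. It judged bromide a good leaving group. It expected the tertiary amine to be a strong nucleophile. Both should lower the barrier. The forecaster expected the groups on N2 to hinder approach and to cost some energy. The forecaster argued that the phenyl ring and the ring oxygens should stabilise the positive charge growing on N2. It expected attraction between the partners to lower the energy too. It reasoned that the benzylic substituent should make N2 slightly less basic. The forecaster concluded with one figure for the barrier from these effects.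

The forecaster pictured a late transition state. It expected C1-Br8 to stretch well past its normal length. It expected N2-C1 to be well developed and clearly longer than in the product. It reasoned that the groups on N2 should make N2-C1 slightly longer than with an unhindered amine.

Now the calculation. Behind both energies and geometries stands OrbMol v2, a neural network potential. One convention for what comes: the measure is gas-phase electronic energy, from the separated molecules, unless noted.

How high is the saddle point? The calculation returns a 23.7 kcal/mol barrier. The blind guess of 14.0 kcal/mol for the barrier proved 9.7 kcal/mol too low. The path started from a single starting conformer.

Next, how far the bonds have come. GFN2-xTB provided charges and Wiberg bond orders. The computed saddle point has an N2-C1 bond order of 0.40 at the saddle point and a C1-Br8 bond order of 0.54. Turning to charge, the substrate has given up charge at the saddle point, and the bromomethane has taken up charge at the saddle point.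

The lengths come one bond at a time. For the bond that breaks, the reactant has a C1-Br8 length of 1.94 Å at the reactant end of the path, set beside C1-Br8 measuring 2.49 Å at the transition state. The forecast of 2.45 Å for C1-Br8 came out 0.04 Å too short. The new bond appears in the product with N2-C1 measuring 1.50 Å in the path's last minimum, set against N2-C1 at 1.94 Å at the transition state. The forecast of 2.08 Å for N2-C1 ended up 0.14 Å too long. The potential approximates ωB97M-V/def2-TZVPD.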